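`Clc1ccc(/[CH:1]=[S+:4]/[O-:5])cc1.C[C:6]#[C:2]Br`

Student's question: what happens to the barrier of this ring closure when the group on C1 is changed from isopropyl to 4-chlorophenyl?

Begin with the drawing, and with the groups on the reacting atoms. The 4-chlorophenyl member is `Clc1ccc(/[CH:1]=[S+:4]/[O-:5])cc1.C[C:6]#[C:2]Br>>C[C:6]1=[C:2](Br)[C@@H:1](c2ccc(Cl)cc2)[S:4][O:5]1`. The isopropyl member brings the same alkyne, `C[C:6]#[C:2]Br`, to a different partner, `CC(C)/[CH:1]=[S+:4]/[O-:5]`. In both partners C1 carries one hydrogen and the varied group, and C1 is bonded to S4, which carries O5. On the alkyne, C2 bears the bromine and C6 bears the methyl group. C1-C2 and O5-C6 are the two new bonds, so a ring of five atoms closes, with S4 between C1 and O5. The varied group therefore sits directly on an atom that gains a bond, while everything on the alkyne stays the same.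

Now consider what a forecaster made of these structures. The forecaster expected the ring on C1 to be conjugated with the carbon-sulfur double bond in the reactant, and that conjugation should stabilize the starting molecule. The forecaster reasoned that C1 would pyramidalize at the transition state, so that the ring would forfeit that stabilization. The forecaster thought the chlorine would make the carbon end of the dipole less electron-rich, and it judged that a slight handicap. The forecaster argued that the isopropyl group would have no conjugation to lose and would be mildly donating. The forecaster expected the isopropyl member to have the lower barrier, and it guessed the size of the gap.

What follows is electronic energy at ωB97M-V/def2-TZVP on geometries from B3LYP-D3(BJ)/def2-SVP in the gas phase wherever nothing else is named, with each barrier counted from the separated molecules. The blind forecast that the isopropyl member would have the lower barrier does not hold: the barrier in electronic energy above the separated molecules at ωB97M-V/def2-TZVP//B3LYP-D3(BJ)/def2-SVP in the gas phase for the isopropyl member, 20.1 kcal/mol, is higher than that for the 4-chlorophenyl member, 17.8 kcal/mol. On the size of the gap, the blind forecast of 2.0 kcal/mol for the gap by which the isopropyl member would lie below the other, both barriers taken in electronic energy above the separated molecules at ωB97M-V/def2-TZVP//B3LYP-D3(BJ)/def2-SVP in the gas phase, came out 4.3 kcal/mol too large. Going from the isopropyl group to the 4-chlorophenyl group on C1, the barrier in electronic energy above the separated molecules at ωB97M-V/def2-TZVP//B3LYP-D3(BJ)/def2-SVP in the gas phase of the 4-chlorophenyl member lies 2.3 kcal/mol below that of the isopropyl member.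

Now look at each member's transition state. Bond orders are Wiberg bond orders in the IAO basis, at B3LYP-D3(BJ)/def2-SVP. The varied group stands on C1. The bond to ask about next is C1-C2, and then O5-C6. For these two bonds, the two members are about the same in the mean share of their change in bond order that the two forming bonds have made, the share of its change in bond order that C1-C2 has made, the share of its change in bond order that O5-C6 has made and the synchronicity, all at the transition state. As for the place of the saddle point along the path, the transition state is early in both members.

The step ends in `CC1=C(Br)[C@@H](c2ccc(Cl)cc2)SO1` for the 4-chlorophenyl member and in `CC1=C(Br)[C@H](C(C)C)SO1` for the isopropyl member. Comparing those two ends, the reaction energy in electronic energy between the separate, relaxed molecules of the two sides at ωB97M-V/def2-TZVP//B3LYP-D3(BJ)/def2-SVP in the gas phase for the isopropyl member, -59.8 kcal/mol, is lower than that for the 4-chlorophenyl member, -58.3 kcal/mol.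

Finally, set one further pair of barriers beside the pair you have already seen: the barrier in electronic energy above the separated molecules at B3LYP-D3(BJ)/def2-SVP in the gas phase for the 4-chlorophenyl member, 8.3 kcal/mol, is lower than that for the isopropyl member, 9.5 kcal/mol.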